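In `[CH3:1][C:6][Br:8]>>[CH2:1]=[CH:6][Br:8]`, the reacting atoms are two neighbouring carbons and one hydrogen. On the left side C6 bears the bromine atom Br8 and the carbon C1, and carries no hydrogen at all; C1 is a methyl carbon, with H1 among its three hydrogens. On the right side C6 bears Br8, C1 and the former H1, and C1 keeps two hydrogens. The step drawn here, read from left to right, is a 1,2-shift of hydrogen in a singlet carbene. Setting the two sides against each other, H1-C6 forms and H1-C1 breaks, and C1-C6 rises to a double bond. Br8 stands on C6 on both sides, directly on the atom that receives H1. Three questions open from this drawing. Where does H1 stand between C1 and C6 at the saddle point? How far has each of its two bonds changed there? And what happens to the charge on the three atoms involved?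

The path opens with an H1-C1 distance of 1.11 Å at the reactant end of the path and closes with an H1-C6 distance of 1.09 Å at the product end of the path. Between these ends, the optimised structure of the saddle point has 1.32 Å for H1-C6 and 1.31 Å for H1-C1 at the transition state, along with a single imaginary frequency of 1204i cm-1. How is the stretching shared in the motion across this point? Of the stretching of the two forming and breaking bonds in the imaginary mode, H1-C6 makes up 47%, and of the stretching of the two forming and breaking bonds in the imaginary mode, H1-C1 makes up 53%.

On the second question, note that bond orders are Wiberg bond orders in the IAO basis and charges are IAO charges, at B3LYP-D3(BJ)/def2-SVP. The calculation finds a bond order of 0.45 for H1-C6 at the transition state and a bond order of 0.46 for H1-C1. The two bonds to the heavier neighbours of the reacting carbons come in at a bond order of 1.54 for C1-C6 and a bond order of 1.07 for C6-Br8. As a measure of progress, H1-C6 has made 46% of its change in bond order, and H1-C1 has made 48% of its change in bond order. Over the pair, the two forming and breaking bonds have made 47% of their change in bond order on average, with a synchronicity of 0.97 at the transition state. Where, then, does this point lie between reactant and product? This is a central transition state, and the path has a single stage.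

Next, the charges, atom by atom. H1 goes from a charge of 0.19 e on H1 at the reactant end of the path to a charge of 0.25 e on H1 at the transition state. C1 goes from a charge of -0.41 e on C1 at the reactant end of the path to a charge of -0.26 e on C1 at the transition state. C6 goes from a charge of -0.18 e on C6 at the reactant end of the path to a charge of -0.30 e on C6 at the transition state.

How high is the climb to this saddle point? For the energies, energies are given in enthalpy at ωB97M-V/def2-TZVP//B3LYP-D3(BJ)/def2-SVP in the gas phase, unless something else is named, and a barrier is counted from the reactant at its lowest located minimum. The calculation gives a barrier in enthalpy above the reactant at its lowest located minimum at ωB97M-V/def2-TZVP//B3LYP-D3(BJ)/def2-SVP in the gas phase that comes to 8.9 kcal/mol. How does the barrier respond to a surrounding medium? Going from the gas phase to the SMD (solvation model based on density) continuum model of acetonitrile at B3LYP-D3(BJ)/def2-SVP, in electronic energy, lowers the barrier, counted from the reactant at its lowest located minimum, by 2.9 kcal/mol. Where does the step end? The closing figure is a reaction energy of -56.3 kcal/mol in enthalpy between the separate, relaxed molecules of the two sides at ωB97M-V/def2-TZVP//B3LYP-D3(BJ)/def2-SVP in the gas phase.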